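I start with what the forecaster saw. It saw the structures and the bonds that change. It saw no number of the calculation. I stand at that same point now, with only the drawing.

The step is `O=[N+]([O-])[C@@H]1[C@@H](C(F)(F)F)[C@@H:4]2[CH:8]=[N:5][C@H:7]1[N:9]=[N:6]2>>O=[N+]([O-])[C@@H]1[C@@H](C(F)(F)F)[CH:4]=[CH:8][N:5]=[CH:7]1.[N:6]#[N:9]`. The step drawn here, read from left to right, is a retro-Diels-Alder loss of dinitrogen from the bridged adduct of an azine and an alkene or allene.

I read the left side. C4 and C7 are the bridgeheads. Three bridges join them, each of two atoms. One bridge is N9 and N6, joined by a double bond. Another is C8 and N5, also joined by a double bond. The third is a pair of saturated carbons, one with the nitro group and one with the trifluoromethyl group. C4 is bonded to N6, to C8 and to the carbon with the trifluoromethyl group. C7 is bonded to N9, to N5 and to the carbon with the nitro group.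

Now the right side. C4-N6 breaks. N9-C7 breaks. N6-N9 rises to a triple bond, and the two nitrogens leave as dinitrogen. C4-C8 rises to a double bond. C7-N5 rises to a double bond. N5-C8 drops to a single bond. What stays behind is a six-membered ring that keeps both substituted carbons. That settles the bookkeeping.

Next, the forecast. The forecaster reasoned that the step should run strongly downhill because a very stable small molecule leaves. It expected an early transition state from that. The forecaster judged the two breaking bonds to be unequal. It reasoned that the lone pair on N5 would assist the loosening of N9-C7, which is probably mistaken, as the lone pair is poorly aligned with that bond. The forecaster mistakenly pictured that lone pair starting to form the new double bond to C7, when in fact it lies outside the π system and stays a lone pair. It argued that the electron-poor nitro carbon next door would also pull electron density from that bond. It thought that C4-N6 would get less help. The forecaster expected N9-C7 to be the longer of the two at the saddle point. It guessed one length for each bond. It reasoned that the conjugation gained in the new ring would ease the loss of dinitrogen. The forecaster assumed that the nitro and trifluoromethyl groups would neither block nor greatly assist the step. It guessed one value for the electronic barrier.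

Now the calculation, and the geometry comes before any energy. I take the bond to N6. The calculation places C4-N6 at 1.52 Å at the reactant end of the path. Then comes C4-N6 at 1.85 Å at the transition state. The forecast of 2.05 Å for C4-N6 turned out 0.20 Å too long.

The other breaking bond is next. The computed structures put N9-C7 at 1.51 Å at the reactant end of the path. Then comes N9-C7 at 1.79 Å at the transition state. The forecast of 2.25 Å for N9-C7 turned out 0.46 Å too long. Side by side, N9-C7 at the transition state, 1.79 Å, is shorter than C4-N6, 1.85 Å. The forecast that N9-C7 would be the longer of the two does not hold.

Is this a true saddle point? The optimised structure has a single imaginary frequency of 497i cm-1. I look at what that motion does. Of the stretching of the two breaking bonds in the imaginary mode, C4-N6 makes up 56%. Of the stretching of the two breaking bonds in the imaginary mode, N9-C7 makes up 44%.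

Lengths alone will not tell me how far each bond has come, so I need a scale for that. The bond orders are of Wiberg's kind, in the IAO basis and the charges are IAO charges, at B3LYP-D3(BJ)/def2-SVP. The two breaking bonds show a C4-N6 bond order of 0.57 at the transition state and an N9-C7 bond order of 0.59. Around the ring I read a C4-C8 bond order of 1.24, a C7-N5 bond order of 1.27 and an N5-C8 bond order of 1.59. The nitrogen pair shows an N6-N9 bond order of 2.34.

What does the path look like as a whole? The path runs in one stage. The saddle point has a synchronicity of 0.96 at the transition state. At the transition state, C4-N6 and N9-C7 are about equally far along. I want the progress of each bond on its own. C4-N6 stands at 39% of its change in bond order at the transition state. N9-C7 stands at 36% of its change in bond order. The two breaking bonds have made 38% of their change in bond order on average. The blind forecast that the transition state would be early holds: the saddle point is early.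

One question remains: how high is the climb? Unless the sentence names something else, read every energy as electronic energy at ωB97M-V/def2-TZVP on geometries from B3LYP-D3(BJ)/def2-SVP in the gas phase and every barrier as measured from the reactant at its lowest located minimum. Across the whole step the calculation has a reaction energy that comes to -35.5 kcal/mol between the separate, relaxed molecules of the two sides, in electronic energy at ωB97M-V/def2-TZVP//B3LYP-D3(BJ)/def2-SVP in the gas phase. The climb comes out as a barrier of 10.6 kcal/mol above the reactant at its lowest located minimum, in electronic energy at ωB97M-V/def2-TZVP//B3LYP-D3(BJ)/def2-SVP in the gas phase. The blind forecast of 20.0 kcal/mol for the barrier in electronic energy above the reactant at its lowest located minimum at ωB97M-V/def2-TZVP//B3LYP-D3(BJ)/def2-SVP in the gas phase turned out 9.4 kcal/mol too high.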